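What does it take to stitch these two molecules into a single five-membered ring? The step as drawn is `Fc1ccc([N:5]=[N+:9]=[N-:2])cc1.c1ccc([N:3]=[C:8]=[S:7])cc1>>Fc1ccc(-[n:5]2[n:9][n:2][s:7]/[c:8]2=[N:3]\c2ccccc2)cc1`. The step drawn here, read from left to right, is a 1,3-dipolar cycloaddition of an organic azide to an isothiocyanate. This way round at the carbon-sulfur double bond is one of several ways in which these two partners could add: at either double bond of the isothiocyanate group, and either way round at each; calculation alone does not settle which way such partners take in an experiment. Partner A is `[N-:2]=[N+:9]=[N:5]c1ccc(F)cc1`, which bears N2, N5 and N9, and partner B is `[S:7]=[C:8]=[N:3]c1ccccc1`, which bears N3, S7 and C8.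

Start with what the drawing shows. Partner A is a benzene ring with fluorine opposite the azide group; N5 is the azide nitrogen on the ring, N9 the middle one and N2 the terminal one. Partner B has C8 in the middle, S7 on one side and N3 on the other, and N3 carries a plain phenyl ring. Two bonds have to form, N5-C8 and N2-S7, and that closes a ring of N5, N9, N2, S7 and C8. C8-S7 drops to a single bond, and so does N5-N9. N3 ends up outside the ring, still drawn double to C8.

Four questions come up. How far apart are the reacting atoms at the saddle point, how much of each new bond is there, which partner hands over electrons, and what does it cost to bend each partner? Then the two numbers I care about: how high is the barrier, and where does the step finish?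

Take the geometry. The optimised saddle point has lengths of 1.96 Å for N5-C8 and 2.49 Å for N2-S7 at the transition state. The finished ring has N5-C8 measuring 1.41 Å at the product end of the path and N2-S7 measuring 1.75 Å.

How much of each bond is there at that point? The charges are IAO charges and the bond orders are of Wiberg's kind, in the IAO basis, at B3LYP-D3(BJ)/def2-SVP. The new bonds stand at an N5-C8 bond order of 0.40 at the transition state and an N2-S7 bond order of 0.31. N5-C8 has made 37% of its change in bond order, and N2-S7 has made 31% of its change in bond order. On average the two forming bonds stand at 34% of their change in bond order, and this is an early transition state. The path has a single stage. The carbon-sulfur bond shows a C8-S7 bond order of 1.53 at the transition state, and the terminal stretch of the azide group shows an N9-N2 bond order of 2.19.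

Which partner hands over electrons? Partner A has given up 0.14 e of charge at the transition state, and partner B has taken up 0.14 e of charge at the transition state. N5 shows a charge of -0.26 e on N5 at the reactant end of the path and a charge of -0.14 e on N5 at the transition state. Do the orbitals on their own pick a direction? The gap from the HOMO of partner A to the LUMO of partner B at B3LYP-D3(BJ)/def2-SVP, 5.0 eV, and the gap from the HOMO of partner B to the LUMO of partner A at B3LYP-D3(BJ)/def2-SVP, 5.2 eV, are about the same.

Now for the cost. What follows is electronic energy at ωB97M-V/def2-TZVP on geometries from B3LYP-D3(BJ)/def2-SVP in the gas phase wherever nothing else is named, with each barrier counted from the complex of the two partners. For the climb itself, the calculation gives a barrier in electronic energy above the complex of the two partners at ωB97M-V/def2-TZVP//B3LYP-D3(BJ)/def2-SVP in the gas phase that comes to 30.4 kcal/mol. What does the bending cost each partner? The electronic distortion energy of partner B at B3LYP-D3(BJ)/def2-SVP in the gas phase, 18.3 kcal/mol, is larger than that of partner A, 16.7 kcal/mol. The 16.7 kcal/mol of electronic energy to distort partner A, the 18.3 kcal/mol of electronic energy to distort partner B and the electronic interaction energy of -16.1 kcal/mol between them add up to the barrier of 18.9 kcal/mol in electronic energy above the separated molecules at B3LYP-D3(BJ)/def2-SVP in the gas phase. The step closes with a reaction energy in electronic energy between the minima at the two ends of the path at ωB97M-V/def2-TZVP//B3LYP-D3(BJ)/def2-SVP in the gas phase that comes to -9.7 kcal/mol.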